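Notes to self, starting from the bonds in `c1c[c:1]([S@@+:5]([CH2-:3])[CH2:7][CH3:9])ccn1>>c1c[c:1]([S:5][CH3:3])ccn1.[CH2:7]=[CH2:9]`: H9-C3 forms, H9-C9 breaks, C7-S5 breaks. C9-C7 rises to a double bond. Reading the drawing: S5 has the formal positive charge and carries three groups, namely the pyridine ring through C1, the methylene carbon C3 with its formal negative charge, and the ethyl chain through C7 and C9. H9 is one of the hydrogens on C9. C7 and C9 leave as `C=C`, while C3 becomes the methyl group of `CSc1ccncc1`.

As drawn, from left to right, this step is an alpha',beta elimination of a free sulfonium ylide over five centres, the ylide carbon taking the beta hydrogen, giving an alkene and a sulfide.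

What I want to pin down: how high is the saddle point between `[CH2-][S@@+](CC)c1ccncc1` and these products? How many different numbers can honestly be called its barrier? Which energy terms move it, and in which direction?

Convention first: unless something else is named, an energy here is an electronic energy at ωB97M-V/def2-TZVP on geometries from B3LYP-D3(BJ)/def2-SVP in the gas phase, and a barrier is counted from the reactant at its lowest located minimum. On that footing the saddle point has a barrier in electronic energy above the reactant at its lowest located minimum at ωB97M-V/def2-TZVP//B3LYP-D3(BJ)/def2-SVP in the gas phase that comes to 20.6 kcal/mol. That is the starting point, and everything below belongs to the same saddle point and the same reactant minimum, counted in another kind of energy.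

Now up the ladder of kinds, one rung at a time. The opening rung gives a barrier in electronic energy with zero-point energy above the reactant at its lowest located minimum at ωB97M-V/def2-TZVP//B3LYP-D3(BJ)/def2-SVP in the gas phase that comes to 18.3 kcal/mol. Next, the calculation has a barrier in enthalpy above the reactant at its lowest located minimum at ωB97M-V/def2-TZVP//B3LYP-D3(BJ)/def2-SVP in the gas phase that comes to 17.8 kcal/mol. Then comes a barrier in free energy (harmonic, 1 atm) above the reactant at its lowest located minimum at ωB97M-V/def2-TZVP//B3LYP-D3(BJ)/def2-SVP in the gas phase that comes to 18.8 kcal/mol. Back on the geometry method, going from electronic energy to free energy (harmonic, 1 atm) at B3LYP-D3(BJ)/def2-SVP in the gas phase lowers the barrier, counted from the reactant at its lowest located minimum, by 1.8 kcal/mol. The next rung brings a barrier in free energy (low modes after Grimme, 1 atm) above the reactant at its lowest located minimum at ωB97M-V/def2-TZVP//B3LYP-D3(BJ)/def2-SVP in the gas phase that comes to 18.7 kcal/mol.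

The standard state remains. The standard state fixes the reference pressure or concentration at which each species is counted when a free energy is quoted, and for a dissolved species that reference is a concentration. With that reference in place, the saddle point has a barrier in free energy (harmonic, 1 M) above the reactant at its lowest located minimum at ωB97M-V/def2-TZVP//B3LYP-D3(BJ)/def2-SVP in the gas phase that comes to 18.8 kcal/mol. The low-mode version is a barrier in free energy (low modes after Grimme, 1 M) above the reactant at its lowest located minimum at ωB97M-V/def2-TZVP//B3LYP-D3(BJ)/def2-SVP in the gas phase that comes to 18.7 kcal/mol.

Where does the step lead? The step ends with a -31.3 kcal/mol reaction energy in electronic energy between the minima at the two ends of the path at ωB97M-V/def2-TZVP//B3LYP-D3(BJ)/def2-SVP in the gas phase. The path shows a -35.7 kcal/mol reaction energy in electronic energy between the minima at the two ends of the path at B3LYP-D3(BJ)/def2-SVP in the gas phase.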